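The groups around the reacting atoms can be read straight off the drawing: `CC(C)C[S@@:6](=O)[O:5][CH2:8][CH:4]=[CH2:2]>>CC(C)C[S:6](=O)([CH2:2][CH:4]=[CH2:8])=[O:5]`. The step drawn here, read from left to right, is a [2,3] rearrangement of an allyl sulfinate to an allyl sulfone. In the reactant, sulfur S6 carries an isobutyl group, a doubly bonded oxygen and the singly bonded oxygen O5, and the drawing gives S6 a defined configuration. O5 links S6 to the allyl chain. C8 is the methylene carbon on O5, C4 bears one hydrogen, and C2 is the terminal methylene of the C2-C4 double bond. Neither end of the chain carries a substituent. One bond breaks and one forms: C8-O5 breaks, and C2-S6 forms, so the sulfur ends up on the chain carbon that O5 did not hold. At the saddle point, S6, O5, C8, C4 and C2 make up a ring of five atoms. In the product, O5-S6 rises to a double bond, so S6 bears two doubly bonded oxygens and its drawn configuration is gone. C2-C4 drops to a single bond and C4-C8 rises to a double bond, leaving C8 as the new terminal methylene. Gas phase, electronic energies, barriers from the reactant at its lowest located minimum; the geometries come from B3LYP-D3(BJ)/def2-SVP. The barrier of this step: 36.8 kcal/mol at M06-2X/def2-TZVP; 35.3 kcal/mol at ωB97M-V/def2-TZVP; the move, -1.5 kcal/mol. In its class 98 steps are computed alike, median move -1.5 kcal/mol; between -1.9 kcal/mol and -1.1 kcal/mol fall eight of ten moves: this step lies inside that span. The barrier at ωB97M-V/def2-TZVP of a next step computed alike is estimated by its barrier at M06-2X/def2-TZVP with the class's median added, give or take 0.4 kcal/mol: in the class itself that held for eight of ten or more of the steps. By themselves this step's two barriers differ by 1.5 kcal/mol; after the median is added the sum, 35.3 kcal/mol, stands 0.0 kcal/mol away, within the allowance. This step belongs to the 98 steps counted.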